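The task is to follow the reaction `Fc1c(F)c(F)c([N:9]=[N+:1]=[N-:4])c(F)c1F.CS(=O)(=O)[C:2]#[N:5]>>CS(=O)(=O)[c:2]1[n:9](-c2c(F)c(F)c(F)c(F)c2F)[n:1][n:4][n:5]1` from its reactant end to its product end, and to say where its transition state lies and how high its barrier stands.

Two bonds have to be made: N9-C2, which joins the substituted nitrogen of the azide to the carbon of the cyano group, and N4-N5, which joins the terminal nitrogen of the azide to the nitrogen of the cyano group. The drawing breaks none of the links between these atoms outright: N1-N4 and C2-N5 stay in place as links between the same atoms.

Take the structures one at a time. In `Fc1c(F)c(F)c([N:9]=[N+:1]=[N-:4])c(F)c1F` the three nitrogens are bonded in the order N9, N1, N4, with N9 on the pentafluorophenyl ring, a formal positive charge on N1 and a formal negative charge on N4. In `CS(=O)(=O)[C:2]#[N:5]` C2 carries the methylsulfonyl group and is triple-bonded to N5. In `CS(=O)(=O)[c:2]1[n:9](-c2c(F)c(F)c(F)c(F)c2F)[n:1][n:4][n:5]1` both ends of the azide chain are tied to the two atoms of the cyano group, so a ring closes. The product has a five-membered ring made up of four nitrogens and one carbon. N9 still carries the pentafluorophenyl ring, and C2 still carries the methylsulfonyl group.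

The step drawn here, read from left to right, is a 1,3-dipolar cycloaddition of an organic azide to a cyano group.

Along the path the bonds change in one stage.

Two conventions apply from here on. Energies are given in electronic energy at B3LYP-D3(BJ)/def2-SVP in the gas phase and a barrier is counted from the complex of the two partners, unless something else is named. Charges are IAO charges and bond orders are Wiberg bond orders in the IAO basis.

Where does the transition state lie? The transition state comes at 40% of the stretch of the path in which the bonds change. The atoms to look at there are N9, C2, N4 and N5: at 40% of the stretch of the path in which the bonds change, the electronic energy at B3LYP-D3(BJ)/def2-SVP in the gas phase is 18.3 kcal/mol above the complex of the two partners, with N9-C2 at 1.86 Å (bond order 0.43), N4-N5 at 2.27 Å (0.27).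

How high is the barrier? In the calculation, the climb comes out as an 18.3 kcal/mol barrier in electronic energy above the complex of the two partners at B3LYP-D3(BJ)/def2-SVP in the gas phase, with a 22.1 kcal/mol barrier in electronic energy above the complex of the two partners at ωB97M-V/def2-TZVP//B3LYP-D3(BJ)/def2-SVP in the gas phase beside it.

How far have the two forming bonds changed at the transition state? The two forming bonds have made 28% of their change in bond order at the transition state, on average: by that measure (under 40% early, over 60% late) it is early; where it lies on the way, in per cent of the stretch, is another measure.

The next atoms to look at are the same four, N9, C2, N4 and N5: at 75% of the stretch of the path in which the bonds change, the electronic energy at B3LYP-D3(BJ)/def2-SVP in the gas phase is 1.5 kcal/mol above the complex of the two partners, with N9-C2 at 1.45 Å (bond order 0.99), N4-N5 at 1.86 Å (0.76).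

At 75% of that stretch the path is not yet at its end: the energy there lies 27.7 kcal/mol above the minimum at the product end of the path. The step carries a -26.2 kcal/mol reaction energy in electronic energy between the minima at the two ends of the path at B3LYP-D3(BJ)/def2-SVP in the gas phase.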